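How high is the barrier of the step `C1CNCCC1n1n[c:4]c(N(C(c2c(=O)[nH]cc(c2)O[C@@H](c2c(Cl)ccc(F)c2Cl)C)=O)C[CH:5]=[CH2:8])c1>>N1CCC(CC1)n1cc2[c:4](n1)[C@@H:5]([CH2:8])CN2C(c1c(=O)[nH]cc(O[C@@H](c2c(c(F)ccc2Cl)Cl)C)c1)=O`? The step is an attack of an aryl radical on an allyl group that closes a five-membered ring. Before any energy, what do the structures demand? In the reactant C4 is a carbon of the pyrazole ring with an unpaired electron and no hydrogen. One of its neighbours is a ring nitrogen, and the next nitrogen carries the piperidine ring. Its other neighbour is the ring carbon bearing the amide nitrogen, and that nitrogen carries the allyl group: a methylene, then C5, then C8. C5 holds one hydrogen, C8 two. As drawn, C5-C4 forms and nothing breaks. C8-C5 becomes a single bond, and in the product C8 is a methylene end with the unpaired electron.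

Two things have to be known about the transition state. How much has the alkene bond stretched there? And how far apart are the two joining carbons? The alkene bond shows a C8-C5 separation of 1.32 Å at the path's reactant end, C8-C5 measuring 1.35 Å at the transition state and C8-C5 measuring 1.48 Å at the product end of the path. The two joining carbons show C5-C4 measuring 2.21 Å at the saddle, beside a C5-C4 length of 1.51 Å at the product end of the path.

What does reaching that geometry cost? For the energies, barriers start from the minimum on the reactant side, in gas-phase electronic energy. A neural network potential named OrbMol v2 yielded both geometries and energies. The calculation puts the step at a 7.1 kcal/mol barrier. And where does the step end? Its balance is a reaction energy that comes to -27.6 kcal/mol from the first minimum to the last. A single starting conformer lies behind the barrier. The potential was built to copy ωB97M-V with def2-TZVPD.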